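Which bonds have to be made and broken in `C/[N:9]=[CH:2]/[CH:8]=[CH:7]\[O:4][C:5](=O)c1ccc(C(F)(F)F)cc1>>C[N:9](/[CH:2]=[CH:8]\[CH:7]=[O:4])[C:5](=O)c1ccc(C(F)(F)F)cc1`?

The bond to be made is N9-C5, and the bond to be broken is O4-C5. As drawn, from left to right, this step is a 1,5-shift of an acyl group from oxygen to nitrogen.

Take the left side. The reactant `C/[N:9]=[CH:2]/[CH:8]=[CH:7]\[O:4][C:5](=O)c1ccc(C(F)(F)F)cc1` has a chain that runs from a methyl group on N9 through C2, C8 and C7 to O4. N9 is an imine nitrogen: it is double-bonded to C2, carries the methyl group and bears no hydrogen, and the methyl group and C8 are drawn on opposite sides of N9-C2. C2, C8 and C7 each bear one hydrogen. C8 and C7 are joined by a double bond, drawn with C2 and O4 on the same side. O4 stands on C7 and is the single-bonded oxygen of an ester. C5 is the carbonyl carbon of that ester, with a doubly bonded oxygen of its own and a benzene ring as its third substituent. That ring has a trifluoromethyl group on the carbon opposite the one bound to C5.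

Now the right side. The product `C[N:9](/[CH:2]=[CH:8]\[CH:7]=[O:4])[C:5](=O)c1ccc(C(F)(F)F)cc1` is an amide and an aldehyde in one molecule. N9 is the amide nitrogen, with three single bonds, to the methyl group, to C2 and to C5. N9-C2 drops to a single bond. C2-C8 rises to a double bond, drawn with N9 and C7 on the same side. C8-C7 drops to a single bond. C7-O4 rises to a double bond, which makes C7 the aldehyde carbon and O4 the aldehyde oxygen.

The two levels differ in how the energy is computed, not in the structures: the geometries are those of B3LYP-D3(BJ)/def2-SVP; electronic energies in the gas phase are used throughout; a reaction energy is the difference between the reactant and the product, each at its lowest located minimum. For this step the calculation gives a reaction energy of -6.2 kcal/mol at B3LYP-D3(BJ)/def2-SVP and of -3.5 kcal/mol at ωB97M-V/def2-TZVP; that is a shift of +2.7 kcal/mol. For this class (156 counted steps), the median shift is +2.6 kcal/mol and eight of ten fall between +0.7 kcal/mol and +3.4 kcal/mol; among those counted, this step lies inside that span. Given a further step of the class, add 2.6 kcal/mol to its reaction energy at B3LYP-D3(BJ)/def2-SVP to estimate the one at ωB97M-V/def2-TZVP, with a margin of 1.9 kcal/mol, as far as that span reaches from the median; such a margin covers the move from one level to the other and says nothing of the error left at the second. Worked on this step, -6.2 kcal/mol plus 2.6 kcal/mol makes -3.6 kcal/mol; the calculation at ωB97M-V/def2-TZVP has -3.5 kcal/mol; the two values lie 0.1 kcal/mol apart, inside the margin.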